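`C/[CH:5]=[CH:7]/[CH-:6][N+:3]#[C:2]c1ccc([N+](=O)[O-])cc1>>C[C@@H:5]1[CH:7]=[CH:6][N:3]=[C:2]1c1ccc([N+](=O)[O-])cc1`

`C/[CH:5]=[CH:7]/[CH-:6][N+:3]#[C:2]c1cc(F)cc(F)c1>>C[C@H:5]1[CH:7]=[CH:6][N:3]=[C:2]1c1cc(F)cc(F)c1`

Taken from left to right as drawn, each of the two reactions is a 1,5-electrocyclisation of a C-vinyl nitrile ylide.

The single change between the two structures is the group on C2: a 4-nitrophenyl group in the 4-nitrophenyl member, a 3,5-difluorophenyl group in the 3,5-difluorophenyl member. Each left-hand side is an open chain. A methyl group stands on C5, C5 is double-bonded to C7, C7 is singly bonded to C6, and C6 carries the negative formal charge. C6 is bonded to N3, which carries the positive formal charge and is triple-bonded to C2. Each right-hand side is a neutral five-membered ring with one nitrogen atom. In both reactions C2-C5 forms, and this new bond closes the ring. C7-C5 drops to a single bond, and C6-C7 rises to a double bond. The triple bond C2-N3 is drawn as a double bond on the right-hand side. Both formal charges are gone. Every pair of atoms bonded on the left-hand side is still bonded on the right-hand side. The changed group sits directly on C2, an atom whose bonds change: on the left-hand side at the end of the triple bond, on the right-hand side on the ring carbon that holds the double bond to N3 and the new bond to C5. In the 4-nitrophenyl member the nitro group stands para to the benzene ring carbon joined to C2; in the 3,5-difluorophenyl member the two fluorine atoms stand meta to that carbon.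

For both members the reaction energy is taken between the reactant and the product, each at its lowest located minimum, right-hand side less left-hand side; the level B3LYP-D3(BJ)/def2-SVP and the gas phase are common to the four reaction energies; reaction energies are ranked with their signs, the more negative being the lower, and not ranked at 1.0 kcal/mol or less apart; the four numbers rest on the structures optimised at B3LYP-D3(BJ)/def2-SVP, on which the harmonic frequencies are computed at the same level; free energy is meant at 298.15 K, with each molecule as an ideal gas at 1 atm.

Taken in electronic energy, the reaction energy is -39.5 kcal/mol in the 4-nitrophenyl member's case and -40.0 kcal/mol in the 3,5-difluorophenyl member's; with a difference of 0.5 kcal/mol no lower member is named.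

The reaction energies in free energy are -33.8 kcal/mol (the 4-nitrophenyl member) and -35.2 kcal/mol (the 3,5-difluorophenyl member): the 3,5-difluorophenyl member is lower in reaction energy by 1.4 kcal/mol.

The 3,5-difluorophenyl member's reaction energy less the 4-nitrophenyl member's equals the energy of an exchange on paper, in which the 3,5-difluorophenyl member's reaction runs forwards and the 4-nitrophenyl member's backwards.

Between electronic energy and free energy the shifts in reaction energy are +5.7 kcal/mol for the 4-nitrophenyl member, +4.8 kcal/mol for the 3,5-difluorophenyl member; the difference between the two changes by 0.9 kcal/mol, from -0.5 kcal/mol to -1.4 kcal/mol.

The count for this class covers 121 pairs built from 108 reactions: 0.7 kcal/mol is the median size of a difference's change, 3.9 kcal/mol that of a reaction energy's shift; in eight pairs out of ten the change is 1.1 kcal/mol or less; a lower member can be named in electronic energy in 82 pairs: in free energy the same member is lower in 79, the other in none, and the call is too close in 3; the pairs counted for the class include this pair.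

In the case of one more pair from this class, carry the difference in electronic energy over unchanged; eight times out of ten the difference in free energy lies within 1.1 kcal/mol of that; the lower member stays the lower in 79 of 82 pairs that can be ranked; one reaction energy alone shifts by 3.9 kcal/mol in the median, at least double the 0.7 kcal/mol of a difference; agreement between the two settings is counted; the accuracy of the harmonic treatment is a separate matter.

Carried over unchanged, this pair's difference would be off by 0.9 kcal/mol, within the 1.1 kcal/mol allowed; in electronic energy no lower member can be named, while in free energy the 3,5-difluorophenyl member lies lower.

How often such an estimate holds was counted on some computed cases of the class; for further cases it may hold less often.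

The electronic reaction energies are better taken from ωB97M-V/def2-TZVP, which on the same geometries gives -50.2 kcal/mol for the 4-nitrophenyl member and -49.1 kcal/mol for the 3,5-difluorophenyl member. By those values the 4-nitrophenyl member has the lower reaction energy. In free energy, by the same corrections as above, they become -44.5 kcal/mol for the 4-nitrophenyl member and -44.3 kcal/mol for the 3,5-difluorophenyl member, so there the two reaction energies are too close to rank.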